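Two reactions, the isobutyl member and then the trimethylsilyl member: `CC(C)C/[CH:7]=[CH:5]/[CH2:6][B:3](Cl)Cl>>CC(C)C[C@H:7]([CH:5]=[CH2:6])[B:3](Cl)Cl` and `C[Si](C)(C)/[CH:7]=[CH:5]/[CH2:6][B:3](Cl)Cl>>C[Si](C)(C)[C@H:7]([CH:5]=[CH2:6])[B:3](Cl)Cl`.

Each of the two reactions drawn here, read from left to right, is a 1,3-borotropic shift of an allylboron compound.

One change separates the two structures: the group on C7, an isobutyl group in the isobutyl member and a trimethylsilyl group in the trimethylsilyl member. In the isobutyl member it is attached to C7 through a methylene carbon; in the trimethylsilyl member it is attached through silicon, which carries three methyl groups. The rest of the drawing is shared. Each reactant is an allylboron compound: B3, with its two chlorines, is bonded to the methylene carbon C6, C6 is bonded to C5, and C5 is double-bonded to C7, drawn trans. Bond changes, for both members: B3-C7 forms and B3-C6 breaks. C5-C7 drops to a single bond, and C6-C5 rises to a double bond. Note for later: the changed group stands directly on C7, an atom that gets a new bond to boron, at the other end of the allyl chain from C6. In each product, B3 still has its two chlorines and is bonded to C7. C7 there carries a hydrogen, the changed group, B3 and a vinyl group made of C5 and C6, with C6 as the terminal methylene. C7 is a stereocentre in each product as drawn.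

Every barrier below is an electronic energy in the gas phase; two barriers that lie 1.0 kcal/mol or less apart count as too close to call; for either member a barrier is the height above the reactant at its lowest located minimum; no structure is optimised anew for either level: the geometries are those of B3LYP-D3(BJ)/def2-SVP.

At B3LYP/def2-SVP, the isobutyl member has a barrier of 26.3 kcal/mol and the trimethylsilyl member one of 24.7 kcal/mol; between the two lies a gap of 1.6 kcal/mol, the trimethylsilyl member being the lower.

The isobutyl member comes to a barrier of 24.5 kcal/mol at B3LYP-D3(BJ)/def2-SVP, the trimethylsilyl member to one of 21.2 kcal/mol; the gap is 3.3 kcal/mol, and the lower barrier is the trimethylsilyl member's.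

Going from B3LYP/def2-SVP to B3LYP-D3(BJ)/def2-SVP, the barrier of the isobutyl member moves by -1.8 kcal/mol, that of the trimethylsilyl member by -3.5 kcal/mol; the gap, the trimethylsilyl member's barrier less the isobutyl member's, goes from -1.6 kcal/mol to -3.3 kcal/mol: a move of 1.7 kcal/mol.

Among 90 counted pairs that 91 reactions of the class form, the sizes of the moves have these medians: 2.5 kcal/mol for a barrier, 0.8 kcal/mol for a gap; for eight of ten gaps the move is 1.1 kcal/mol or less; of the 57 pairs whose gap is called at B3LYP/def2-SVP, the order is kept at B3LYP-D3(BJ)/def2-SVP by 52, turned round by none and too close to call for 5; the count holds this pair too.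

For a further pair of this class, take the gap at B3LYP/def2-SVP as the estimate of the gap at B3LYP-D3(BJ)/def2-SVP, usually to within 1.1 kcal/mol; a barrier by itself moves by 2.5 kcal/mol in the median, at least twice as far as a gap (0.8 kcal/mol); these numbers leave aside how near either level comes to the truth.

Here the gap moves by 1.7 kcal/mol and so lies beyond the 1.1 kcal/mol that eight of ten keep; the trimethylsilyl member has the lower barrier at B3LYP/def2-SVP and at B3LYP-D3(BJ)/def2-SVP alike: the order holds.

How often such an estimate holds was counted on some computed cases of the class; for further cases it may hold less often.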